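In `c1[c:2]c(N(C(Nc2cc(sc2C(=O)OC)C(C)(C)C)=O)C[CH:5]=[CH2:9])cn1CC>>c1n(cc2[c:2]1[C@@H:5]([CH2:9])CN2C(Nc1cc(C(C)(C)C)sc1C(=O)OC)=O)CC`, the one new bond to be made is C5-C2, and C9-C5 turns into a single bond; no bond is drawn as breaking. The step is a closure of a five-membered ring by an aryl radical at an allyl group. C2 is the open-valence carbon of the five-membered ring that bears the ethyl group, and its neighbour in that ring carries the nitrogen on which the allyl group stands. That nitrogen also bears a carbonyl group, which links it through a second nitrogen to a thiophene ring with a tert-butyl group and an ester group. C5 is the inner alkene carbon of the allyl group: it carries one hydrogen and is joined to the methylene group on the nitrogen. C9 is the terminal methylene carbon, and in the product it is the open-valence carbon attached to C5 outside the new ring.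

How close do C5 and C2 stand at the transition state, and how far has the alkene bond moved from its drawn double bond? The optimised structures show C5-C2 measuring 2.27 Å in the transition structure, and a C5-C2 distance of 1.51 Å at the end of the path. For the alkene bond, the calculation gives a C9-C5 separation of 1.32 Å at the path's reactant end, a C9-C5 distance of 1.35 Å in the transition state and a C9-C5 distance of 1.48 Å at the path's end.

How high is the climb to that structure, and where does the step finish? OrbMol v2 (a neural network potential) provided the structures and energies. For the energies, the zero is the reactant-side minimum, with gas-phase free energy (low modes after Grimme, 298 K, 1 atm). The climb comes out as a barrier of 6.2 kcal/mol. The ring closure carries a -31.7 kcal/mol reaction energy from start to end of the path. The barrier is that of a single initial conformer. The potential mimics ωB97M-V/def2-TZVPD.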